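`C=C/[CH:2]=[N+:9](/C)[O-:1].FC(F)(F)[C:5]#[CH:3]`

Look at the ring of five reacting atoms that takes shape at the saddle point: O1, N9, C2, C5 and C3. Where do these atoms come from? Three of them belong to `C=C/[CH:2]=[N+:9](/C)[O-:1]`, where O1 bears the negative formal charge, N9 the positive one, and C2 carries a vinyl group. The other two are the carbons of the triple bond in `FC(F)(F)[C:5]#[CH:3]`: C5 holds the trifluoromethyl group and C3 holds a hydrogen.

Which bonds must change? Two bonds form, C2-C5 and O1-C3. C2-N9 drops to a single bond, and C5-C3 drops to a double bond. The result is `C=C[C@H:2]1[N:9](C)[O:1][CH:3]=[C:5]1C(F)(F)F`, a ring drawn with five members, in which the trifluoromethyl group stands next to the carbon that bears the vinyl group.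

Now the questions for you. How high is the climb to this saddle point? And how does the answer depend on the level at which you ask? Before any energy you need the convention: what follows is electronic energy at B3LYP-D3(BJ)/def2-SVP in the gas phase wherever nothing else is named, with each barrier counted from the separated molecules. The saddle point and the minima on both sides were optimised there, and every other level is a single point on those geometries.

At the geometry's own level you find a barrier of 4.6 kcal/mol in electronic energy above the separated molecules at B3LYP-D3(BJ)/def2-SVP in the gas phase. The next level yields a barrier of 11.7 kcal/mol in electronic energy above the separated molecules at B3LYP/6-31G(d)//B3LYP-D3(BJ)/def2-SVP in the gas phase. Then comes a barrier of 5.4 kcal/mol in electronic energy above the separated molecules at M06-2X/6-31G(d)//B3LYP-D3(BJ)/def2-SVP in the gas phase. The same saddle point also has a barrier of 7.6 kcal/mol in electronic energy above the separated molecules at M06-2X/6-311+G(d,p)//B3LYP-D3(BJ)/def2-SVP in the gas phase. A further single point returns a barrier of 9.9 kcal/mol in electronic energy above the separated molecules at M06-2X/def2-TZVP//B3LYP-D3(BJ)/def2-SVP in the gas phase. The list closes with a barrier of 7.9 kcal/mol in electronic energy above the separated molecules at PBE0-D3(BJ)/def2-TZVP//B3LYP-D3(BJ)/def2-SVP in the gas phase.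

What about the reaction energy? The geometry's own level has a -51.5 kcal/mol reaction energy in electronic energy between the separate, relaxed molecules of the two sides at B3LYP-D3(BJ)/def2-SVP in the gas phase. Beside it stands a -46.1 kcal/mol reaction energy in electronic energy between the separate, relaxed molecules of the two sides at B3LYP/6-31G(d)//B3LYP-D3(BJ)/def2-SVP in the gas phase. You also have a -57.9 kcal/mol reaction energy in electronic energy between the separate, relaxed molecules of the two sides at M06-2X/6-31G(d)//B3LYP-D3(BJ)/def2-SVP in the gas phase.

Now the shifts of the barrier, in the same order of levels. Set against B3LYP-D3(BJ)/def2-SVP, B3LYP/6-31G(d)//B3LYP-D3(BJ)/def2-SVP raises the barrier, counted from the separated molecules, by 7.1 kcal/mol, both in electronic energy in the gas phase. Set against B3LYP-D3(BJ)/def2-SVP, M06-2X/6-31G(d)//B3LYP-D3(BJ)/def2-SVP moves the barrier, counted from the separated molecules, by 0.8 kcal/mol, which counts as about the same, both in electronic energy in the gas phase. Set against B3LYP-D3(BJ)/def2-SVP, M06-2X/6-311+G(d,p)//B3LYP-D3(BJ)/def2-SVP raises the barrier, counted from the separated molecules, by 3.0 kcal/mol, both in electronic energy in the gas phase. Set against B3LYP-D3(BJ)/def2-SVP, M06-2X/def2-TZVP//B3LYP-D3(BJ)/def2-SVP raises the barrier, counted from the separated molecules, by 5.3 kcal/mol, both in electronic energy in the gas phase. Set against B3LYP-D3(BJ)/def2-SVP, PBE0-D3(BJ)/def2-TZVP//B3LYP-D3(BJ)/def2-SVP raises the barrier, counted from the separated molecules, by 3.3 kcal/mol, both in electronic energy in the gas phase. Outside that comparison, ωB97M-V/def2-TZVP, which benchmarks usually find more accurate, gives this step a reaction energy of -53.4 kcal/mol on the same geometries.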